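Student: In `[H]/N=[C:7](\[N:6]=[C:2](N)N)[O:8]N>>N=[C:7]=[N:6][C:2](N)(N)[O:8]N`, which bonds have to be made and broken, and what barrier belongs to the step?

Tutor: C2-O8 has to be made and C7-O8 has to be broken. Its class: steps of two public data sets, computed anew, in which bonds between the same elements form, break and change their order in the same pattern. Let us read the reactant from one end to the other. It is an open chain with no ring and no formal charge. At one end stands an imino group, a nitrogen bearing one hydrogen and joined by a double bond to C7. C7 has two other neighbours, each held by a single bond: N6 and O8. O8 links C7 to a terminal amino group, and this oxygen-nitrogen bond stays in place throughout the step. N6 is joined by a double bond to C2, and C2 bears two amino groups. C2 has three nitrogen neighbours, and C7 has two nitrogen neighbours and one oxygen neighbour.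

Both structures hold the same atoms, and the step is an isomerisation: nothing enters or leaves. Every hydrogen stays on the nitrogen that bears it as drawn. O8 passes from C7 to C2 with its amino group attached, C2-N6 drops to a single bond, and C7-N6 rises to a double bond. The product is new in two places. C7 now bears two double bonds, one to N6 and one to the imino nitrogen, which makes a carbodiimide unit. C2 now bears four single bonds, to N6, to O8 and to its two amino groups. At the saddle point the reacting atoms C2, N6, C7 and O8 form a ring of four atoms.

Both barriers are electronic energies in the gas phase, counted from the minimum at the reactant end of the path, on geometries from B3LYP-D3(BJ)/def2-SVP. At M06-2X/def2-TZVP this step's barrier is 55.3 kcal/mol, at ωB97M-V/def2-TZVP 51.8 kcal/mol: a move by -3.5 kcal/mol. The class's own record, 72 steps computed alike: a median move of -3.7 kcal/mol, eight of ten from -4.5 kcal/mol to -2.5 kcal/mol: this step lies inside that span. What to allow for on a next step of this class computed alike: 1.2 kcal/mol around the barrier at M06-2X/def2-TZVP with the class's median added, as in eight of ten or more of these steps. This step's own sum, 51.6 kcal/mol, misses its barrier at ωB97M-V/def2-TZVP by 0.2 kcal/mol: within the allowance; without the median added the miss is 3.5 kcal/mol; this step is one of the 72 steps counted.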